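In `FC(F)(F)[C:9]#[N+:4][O-:1].C1CC[C:8](=[S:6])C1>>FC(F)(F)[C:9]1=[N:4][O:1][C:8]2(CCCC2)[S:6]1` the bonds to be made are C9-S6 and O1-C8. C9-N4 is drawn triple on the left and double on the right, and S6-C8 drops to a single bond. Neither of these two comes apart. The step drawn here, read from left to right, is a 1,3-dipolar cycloaddition of a nitrile oxide to a thiocarbonyl group. Partner A is `[O-:1][N+:4]#[C:9]C(F)(F)F`, which bears O1, N4 and C9, and partner B is `[S:6]=[C:8]1CCCC1`, which bears S6 and C8.

What sits on the reacting atoms? The trifluoromethyl group stands on C9. C8 is bonded to two methylene carbons of partner B. That carbon ring has five members. On the right, O1 links N4 to C8 and S6 links C8 to C9, so N4, O1, C8, S6 and C9 make up a new ring, and C8 belongs to both rings.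

How close have the partners come at the top of the path? The calculation locates a saddle point with a single imaginary frequency of 268i cm-1 and C9-S6 at 2.35 Å and O1-C8 at 2.71 Å at the transition state. The path ends with a C9-S6 distance of 1.76 Å at the product end of the path and an O1-C8 distance of 1.45 Å.

By bond order is meant the Wiberg bond order in the IAO basis, by charge the IAO charge, at B3LYP-D3(BJ)/def2-SVP. Which of the two new bonds has come further at the saddle point? The bond order of C9-S6 at the transition state, 0.32, is larger than that of O1-C8, 0.13. In terms of progress, C9-S6 stands at 30% of its change in bond order at the transition state, and O1-C8 stands at 14% of its change in bond order. Along the path O1-C8 lags behind C9-S6.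

What has become of the bonds that the partners bring with them? At this point the calculation has C9-N4 with a bond order of 2.09 at the transition state, S6-C8 with a bond order of 1.66 and O1-N4 with a bond order of 1.44.

Does the path pass through anything on its way, and where along it does the saddle point lie? Along the path the bonds change in one stage, and the saddle point is early.

Which partner gives electrons to the other? The frontier orbitals offer two pairings, and the gap from the HOMO of partner B to the LUMO of partner A at B3LYP-D3(BJ)/def2-SVP, 4.7 eV, is smaller than the gap from the HOMO of partner A to the LUMO of partner B at B3LYP-D3(BJ)/def2-SVP, 6.5 eV. The charges of the partners answer the same question: partner B has given up 0.15 e of charge at the transition state. The sulfur atom S6 carries -0.11 e on S6 at the reactant end of the path, then 0.02 e on S6 at the transition state.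

How high is the climb to this saddle point? Barriers are counted from the complex of the two partners; unless something else is named they are given in electronic energy, in the gas phase, at ωB97M-V/def2-TZVP//B3LYP-D3(BJ)/def2-SVP. The calculation puts the step at a 9.8 kcal/mol barrier in electronic energy above the complex of the two partners at ωB97M-V/def2-TZVP//B3LYP-D3(BJ)/def2-SVP in the gas phase.

And where does the step end, with the new ring closed? The path finishes with a -46.2 kcal/mol reaction energy in electronic energy between the minima at the two ends of the path at ωB97M-V/def2-TZVP//B3LYP-D3(BJ)/def2-SVP in the gas phase.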